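A: The forecaster could see the structures, the bonds that change, the level and the medium, and it could see no number of the calculation. The step as drawn is `CO[CH2:3][C@:9](OC)([O-:1])[C:8](C)=[O:7]>>CO[CH2:3][C@@:8](C)([C:9](OC)=[O:1])[O-:7]`.

B: What kind of step is that?

A: As drawn, from left to right, this step is a 1,2-shift of a carbon group in the alkoxide adduct of an aliphatic 1,2-diketone, the migration step of the benzilic ester rearrangement.

B: Walk me through the left-hand structure.

A: C9 carries four groups: the negative oxygen O1, a methoxy group, the methylene carbon C3, and the ketone carbon C8. C3 bears a methoxy group of its own, and C8 bears a methyl group and the carbonyl oxygen O7.

B: And the right-hand structure?

A: C3 now sits on C8, so C9-C3 breaks and C3-C8 forms. O1-C9 rises to a double bond, which makes C9 an ester carbon. C8-O7 drops to a single bond, and the negative charge stands on O7.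

B: What did the forecaster picture between those two ends?

A: The forecaster pictured a bridged three-center arrangement, with C3 partly bonded to both C9 and C8.

B: What would set the height of that bridge?

A: The forecaster reasoned that a primary alkyl carbon would offer no pi system to stabilise the bridge. The forecaster argued that the push from O1 would strongly assist the shift, with help from the methoxy group on C9 and the ketone at C8. From those points the forecaster guessed a figure for the barrier.

B: And the shape of the saddle point?

A: The forecaster assumed that this alkyl shift would run through a fairly symmetric bridge. The forecaster reasoned that an exothermic step would leave the breaking bond a little shorter than the forming one. It guessed a length for each bond, and it expected a central transition state.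

B: Then let us go to the calculation. How high is the barrier?

A: The level is ωB97M-V/def2-TZVP//B3LYP-D3(BJ)/ma-def2-SVP (with p functions on hydrogen) in a conductor-like polarizable continuum model of water and the energies are given in electronic energy, unless something else is named; a barrier is counted from the minimum at the reactant end of the path; the geometries were optimised in that medium too. For this shift the calculation gives a barrier of 19.4 kcal/mol in electronic energy above the minimum at the reactant end of the path at ωB97M-V/def2-TZVP//B3LYP-D3(BJ)/ma-def2-SVP (with p functions on hydrogen) in a conductor-like polarizable continuum model of water. The blind forecast of 18.0 kcal/mol for the barrier in electronic energy above the minimum at the reactant end of the path at ωB97M-V/def2-TZVP//B3LYP-D3(BJ)/ma-def2-SVP (with p functions on hydrogen) in a conductor-like polarizable continuum model of water came out 1.4 kcal/mol too low, which counts as a hit.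

B: What separates the two ends of the path?

A: Between them lies a reaction energy of -11.3 kcal/mol in electronic energy between the minima at the two ends of the path at ωB97M-V/def2-TZVP//B3LYP-D3(BJ)/ma-def2-SVP (with p functions on hydrogen) in a conductor-like polarizable continuum model of water.

B: Now the breaking bond.

A: The optimised structures have C9-C3 measuring 1.56 Å at the reactant end of the path and C9-C3 measuring 2.10 Å at the transition state. The forecast of 1.95 Å for C9-C3 came out 0.15 Å too short, which counts as a hit.

B: And the forming bond?

A: The path ends with C3-C8 measuring 1.55 Å at the product end of the path, and the saddle point has C3-C8 measuring 2.26 Å at the transition state. The forecast of 2.05 Å for C3-C8 came out 0.21 Å too short.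

B: How do the charges on the three carbons compare between the reactant end and the saddle point?

A: By bond order is meant the Wiberg bond order in the IAO basis, by charge the IAO charge, at B3LYP-D3(BJ)/ma-def2-SVP (with p functions on hydrogen). The migrating carbon pairs a charge of -0.08 e on C3 at the reactant end of the path with a charge of -0.17 e on C3 at the transition state. The carbon it leaves pairs a charge of 0.36 e on C9 at the reactant end of the path with a charge of 0.41 e on C9 at the transition state. The carbon it moves to pairs a charge of 0.37 e on C8 at the reactant end of the path with a charge of 0.30 e on C8 at the transition state.

B: What about the bond orders at the saddle point?

A: The two carbon-carbon bonds show a bond order of 0.24 for C3-C8 and a bond order of 0.38 for C9-C3. The two carbon-oxygen bonds show a bond order of 1.43 for O1-C9 and a bond order of 1.51 for C8-O7.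

B: How far has each bond come?

A: C3-C8 stands at 25% of its change in bond order, and C9-C3 stands at 59% of its change in bond order. At the transition state, C9-C3 is further along than C3-C8. On average the two forming and breaking bonds stand at 42% of their change in bond order at the transition state. Along the path the bonds change in one stage.

B: So where on the path does the saddle point stand?

A: The blind forecast that the transition state would be central holds: the saddle point is central.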